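The bonds to be made and broken stand in the labelled reaction `C=CC[N+:2](=[CH2:5])[O-:9].C[C:7](C(F)(F)F)=[CH2:4]>>C=CC[N:2]1[CH2:5][C@:7](C)(C(F)(F)F)[CH2:4][O:9]1`. The step drawn here, read from left to right, is a 1,3-dipolar cycloaddition of a nitrone to an alkene. Two bonds form, C5-C7 and O9-C4, and each joins an atom of one reactant to an atom of the other. On the product side, C5-N2 drops to a single bond, and C7-C4 drops to a single bond. In the nitrone `C=CC[N+:2](=[CH2:5])[O-:9]`, N2 bears a positive formal charge and three substituents: the oxygen O9 with a negative formal charge, the methylene carbon C5, and an allyl group. The alkene `[CH2:4]=[C:7](C)C(F)(F)F` has a methylene end, C4, and its other alkene carbon, C7, bears a methyl group and a trifluoromethyl group. The product `C=CC[N:2]1[CH2:5][C@:7](C)(C(F)(F)F)[CH2:4][O:9]1` carries no formal charges and contains a five-membered ring of N2, C5, C7, C4 and O9, in that sequence. The allyl group stands on the ring atom N2. C7 is a stereocentre, with the methyl and trifluoromethyl groups as its two substituents outside the ring. Only the level of the energy changes: the geometries are those of B3LYP-D3(BJ)/def2-SVP; each reaction energy is taken between the separate, relaxed molecules of the two sides; electronic energies in the gas phase are used throughout. For this step the calculation gives a reaction energy of -31.7 kcal/mol at B3LYP-D3(BJ)/def2-SVP and of -34.8 kcal/mol at ωB97M-V/def2-TZVP: a shift of -3.1 kcal/mol. Within the class, over 482 counted steps, the median shift is -3.8 kcal/mol and eight of ten fall between -6.0 kcal/mol and -2.4 kcal/mol; this step is among those counted and lies inside that span. On a further step of the class, its reaction energy at B3LYP-D3(BJ)/def2-SVP less 3.8 kcal/mol stands for the one at ωB97M-V/def2-TZVP; the margin is 2.2 kcal/mol (how far the span above reaches from its median); it is the shift's spread that the margin measures: how near either level comes to the true value is another matter. On this step: -31.7 kcal/mol less 3.8 kcal/mol gives -35.5 kcal/mol, where ωB97M-V/def2-TZVP gives -34.8 kcal/mol; 0.7 kcal/mol apart, inside the margin.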